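A: Start with what the forecaster could see. It had the drawn structures, `O=C[C:6]1(C=O)[CH2:2][O:3]1` going to `[CH-]=[O+]C(C=O)C=O`, the bonds that change, the method and the medium. It saw no number of the calculation.

B: Then read me the drawing.

A: The reactant is a three-membered ring of C6, O3 and C2. C6 also carries two formyl groups, and C2 is a methylene carbon that bears H2. In the step C6-C2 breaks, C2-H2 breaks and C6-H2 forms. With labels: `O=C[C:6]1(C=O)[O:3][CH2:2]1>>O=C[CH:6](C=O)[O+:3]=[CH-:2]`. What is left is an open chain in which C2 keeps one hydrogen and its bond to O3.

B: How did the forecaster go from there to a barrier?

A: The forecaster pictured H2 moving toward C6 with its electron pair. It reasoned that C6 would take on carbanion character on the way, and that the two formyl groups would spread such a charge. That should bring the barrier down, in the forecaster's view.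

B: And against that?

A: The forecaster judged the product to be a carbene propped up by an oxygen lone pair, and it thought that such a species would be costly to make. It expected the opening of the small ring to help, but it thought that this help could never pay for the carbene. From these two sides it guessed its barrier.

B: What about the look of the transition state?

A: The forecaster argued that a step so costly in energy should have a transition state like the product. It expected the ring bond C6-C2 to be largely gone there. It expected C2-H2 to be clearly stretched but still some way from severed.

B: Good. Now the geometry. Where does the ring bond start, and where is it at the saddle point?

A: The optimised structures have C6-C2 at 1.49 Å at the reactant end of the path and C6-C2 at 1.92 Å at the transition state. On this distance, the forecast of 1.98 Å for C6-C2 came out 0.06 Å too long, which counts as a hit.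

B: And the hydrogen?

A: It sets out with C2-H2 at 1.10 Å at the reactant end of the path, and the saddle point shows C2-H2 at 1.71 Å at the transition state. The forecast of 1.30 Å for C2-H2 came out 0.41 Å too short.

B: How close is H2 to C6 by then?

A: The computed structure has C6-H2 at 1.16 Å, against C6-H2 at 1.11 Å at the product end of the path.

B: What moves in the imaginary mode?

A: The saddle point has a single imaginary frequency of 409i cm-1, and of the stretching of the three forming and breaking bonds in the imaginary mode, C2-H2 makes up 85%.

B: Lengths are one measure. How far have the bonds come in bond order?

A: A word on the measure: the bond orders are of Wiberg's kind, in the IAO basis and the charges are IAO charges, at B3LYP-D3(BJ)/def2-SVP. By that measure C6-H2 stands at 80% of its change in bond order at the transition state, and C2-H2 stands at 83% of its change in bond order. For the ring bond, C6-C2 stands at 73% of its change in bond order.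

B: And over the three?

A: The three forming and breaking bonds have made 79% of their change in bond order on average. As to where the transition state lies, the blind forecast that the transition state would be late holds: the transition state is late.

B: Does anything happen to the charge on C6?

A: In the calculation there is C6 with a charge of 0.09 e at the reactant end of the path and C6 with a charge of 0.01 e at the transition state.

B: Then the energies. How are they counted?

A: By this convention: barriers are counted from the minimum at the reactant end of the path; unless something else is named they are given in electronic energy, in the gas phase, at ωB97M-V/def2-TZVP//B3LYP-D3(BJ)/def2-SVP. Between the two ends the calculation finds a 51.4 kcal/mol reaction energy in electronic energy between the minima at the two ends of the path at ωB97M-V/def2-TZVP//B3LYP-D3(BJ)/def2-SVP in the gas phase.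

B: How high is the climb?

A: The step has an 82.9 kcal/mol barrier in electronic energy above the minimum at the reactant end of the path at ωB97M-V/def2-TZVP//B3LYP-D3(BJ)/def2-SVP in the gas phase. The blind forecast of 42.0 kcal/mol for the barrier in electronic energy above the minimum at the reactant end of the path at ωB97M-V/def2-TZVP//B3LYP-D3(BJ)/def2-SVP in the gas phase came out 40.9 kcal/mol too low.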